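Which bonds have to be made and broken in `CC(C)(C)[C:2]1=[CH:5][CH2:6][O:3][C:1](=O)[CH2:9]1>>CC(C)(C)[C:2]([CH:5]=[CH2:6])=[CH2:9].O=[C:1]=[O:3]`, and what stands on each side of the arrow?

As drawn, from left to right, this step is a retro-hetero-Diels-Alder loss of carbon dioxide from a 3,6-dihydro-2-pyranone to a diene.

C9-C1 and C6-O3 have to be broken, and no two atoms that are unbonded in the reactant become bonded: what is new on the product side are double bonds between atoms already joined. C9-C2 rises to a double bond, C5-C6 rises to a double bond and O3-C1 rises to a double bond, while C2-C5 drops to a single bond.

The reactant is one six-membered ring of five carbons and one oxygen. C1 is the carbonyl carbon of an ester group: it carries a doubly bonded oxygen outside the ring and is joined to O3 inside it. C2 carries a tert-butyl group and is double-bonded to C5, which bears one hydrogen. C6 and C9 are methylene carbons, C6 joined to O3 and C9 joined to C1. The product side holds two separate molecules. One is an open-chain diene with the four carbons C9, C2, C5 and C6 in a row, the tert-butyl group on C2 and methylene ends at C6 and C9. The other is carbon dioxide, in which C1 is double-bonded to O3 and to the former carbonyl oxygen.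

Reaction energies are differences between the separate, relaxed molecules of the two sides; the geometries come from B3LYP-D3(BJ)/def2-SVP and stay the same at both levels; all energies are electronic energies in the gas phase.

From B3LYP/def2-SVP to B3LYP-D3(BJ)/def2-SVP this step's reaction energy goes from 2.6 kcal/mol to 6.8 kcal/mol: the reaction energy shifts by +4.2 kcal/mol.

Over 492 counted steps of this class, the same change of level shifts the reaction energy by +4.3 kcal/mol in the median, by +3.6 kcal/mol to +5.9 kcal/mol in eight of ten; this step, one of those counted, lies inside that span.

For a further step of this class, add 4.3 kcal/mol to the value at B3LYP/def2-SVP, and the result estimates that step's reaction energy at B3LYP-D3(BJ)/def2-SVP, usually to within 1.6 kcal/mol, as far as that span reaches from the median; what the margin covers is the shift's spread among the counted steps, not the error of either level.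

On this step: 2.6 kcal/mol plus 4.3 kcal/mol gives 6.9 kcal/mol; at B3LYP-D3(BJ)/def2-SVP the calculation gives 6.8 kcal/mol; the two values lie 0.1 kcal/mol apart, inside the margin.

How often such an estimate holds was counted on some computed cases of the class; for further cases it may hold less often.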